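Which bonds have to be made and broken in `COC[S@:8](=O)[O:3][CH2:1][CH:4]=[CH2:7]>>COC[S:8](=O)([CH2:7][CH:4]=[CH2:1])=[O:3]`, and what barrier belongs to that step?

One bond has to be made, C7-S8, and one has to be broken, C1-O3. The step drawn here, read from left to right, is a [2,3] rearrangement of an allyl sulfinate to an allyl sulfone. The reactant has a stereogenic sulfur, S8, that holds a methoxymethyl group, a doubly bonded oxygen and O3. O3 links S8 to the allyl chain through the methylene carbon C1; the chain runs on to C4, which bears one hydrogen, and C4 is doubly bonded to the terminal methylene C7. At the saddle point the reacting atoms form a ring of five atoms. In the product S8 bears C7 and two doubly bonded oxygens: O3-S8 rises to a double bond, C7-C4 drops to a single bond, and C4-C1 rises to a double bond, with C1 now a terminal methylene.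

On geometries from B3LYP-D3(BJ)/def2-SVP throughout: electronic energies in the gas phase, with barriers from the reactant at its lowest located minimum. At M06-2X/def2-TZVP this step's barrier is 35.6 kcal/mol, at ωB97M-V/def2-TZVP 34.6 kcal/mol: a move by -1.0 kcal/mol. The median move among 98 steps of its class computed alike is -1.5 kcal/mol; eight of ten are found in the span from -1.9 kcal/mol to -1.1 kcal/mol: this step lies over the upper end of that span. For a next step of this class computed alike, add the class's median to its barrier at M06-2X/def2-TZVP and allow 0.4 kcal/mol either way for the barrier at ωB97M-V/def2-TZVP: no fewer than eight of ten counted steps lay within the allowance. With nothing added this step's barriers at M06-2X/def2-TZVP and at ωB97M-V/def2-TZVP lie 1.0 kcal/mol apart; the sum with the median is 34.1 kcal/mol, 0.5 kcal/mol the distance left: outside the allowance. The 98 steps counted include this step.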